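Pair to keep straight: `COc1cccc([C:7](=[O:3])[CH2:1][SiH:2](C)C)c1>>COc1cccc([C:7]([O:3][SiH:2](C)C)=[CH2:1])c1` and `C[SiH:2](C)[CH2:1][C:7](c1cccc([N+](=O)[O-])c1)=[O:3]>>C[SiH:2](C)[O:3][C:7](c1cccc([N+](=O)[O-])c1)=[CH2:1]`.

One class holds both reactions shown: taken from left to right as drawn, either one is a 1,3-shift of a silyl group from carbon to oxygen.

Same in both reactions: a benzene ring with C7 attached directly to it, and the labelled atoms C1, Si2 and O3 around C7. Left-hand side, each time a ketone: C7 is the carbonyl carbon, double-bonded to O3, and it also holds C1, a methylene carbon that carries the dimethylsilyl group through Si2. Right-hand side, each time a silyl enol ether: O3 bridges C7 and Si2, and C1 is a terminal methylene end on C7. Left and right hold the same atoms, so nothing enters or leaves.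

Bond bookkeeping, valid for both members: Si2-O3 forms, and Si2-C1 breaks. In the drawing, C1-C7 rises to a double bond and C7-O3 drops to a single bond.

The one group that differs: a methoxy group in the methoxy member, a nitro group in the nitro member. It stands on the ring, meta to the ring carbon that holds C7, and it has that position on both sides of each reaction. Worth noting for later: it is on none of the atoms whose bonds change and next to none of them. Counting along the ring from C7, the carbon bearing the group is three bonds off.

A difference of 1.0 kcal/mol or less is too close to call; above that, the lower reaction energy is the more negative or less positive one; either member's reaction energy is a difference between the reactant and the product, each at its lowest located minimum: right-hand side less left-hand side; the level B3LYP-D3(BJ)/def2-SVP and the gas phase are common to the four reaction energies; neither kind of energy has structures of its own: structures and harmonic frequencies are those of B3LYP-D3(BJ)/def2-SVP; in the free energies the temperature is 298.15 K and each molecule is an ideal gas at 1 atm.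

For the reaction energy in electronic energy the calculation returns -5.4 kcal/mol for the methoxy member and -6.4 kcal/mol for the nitro member; with a difference of 1.0 kcal/mol no lower member is named.

The methoxy member has a reaction energy of -5.1 kcal/mol in free energy, the nitro member one of -8.0 kcal/mol; the nitro member's reaction energy is the lower of the two, by 2.9 kcal/mol.

The difference, the nitro member's reaction energy less the methoxy member's, is what a formal exchange would cost or give: the nitro member's reaction forwards together with the methoxy member's backwards.

As the kind of energy changes, the methoxy member's reaction energy shifts by +0.3 kcal/mol, the nitro member's by -1.6 kcal/mol; the difference was -1.0 kcal/mol and becomes -2.9 kcal/mol: a change of 1.9 kcal/mol.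

From 185 reactions of this class 196 pairs were formed and counted: the median shift of a reaction energy is 0.5 kcal/mol in size, the median change of a difference 0.6 kcal/mol; eight in ten differences change by 1.2 kcal/mol or less; ranking is possible in electronic energy for 145 pairs: in free energy the ranking comes out the same in 136, opposite in none, too close to call in 9; this pair is one of the pairs counted for the class.

Looking ahead to the next pair of this class, the difference in free energy can be put equal to the one in electronic energy, a rule that is off by 1.2 kcal/mol or less eight times out of ten; of the 145 ranked pairs the ranking survives in 136; here the difference is no steadier than a single reaction energy, whose median shift is 0.5 kcal/mol against 0.6 kcal/mol; agreement between the two settings is counted; the accuracy of the harmonic treatment is a separate matter.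

The rule, applied to this pair, misses by 1.9 kcal/mol, outside the 1.2 kcal/mol allowed; the call is too close in electronic energy; in free energy the lower reaction energy belongs to the nitro member.

How often such an estimate holds was counted on some computed cases of the class; for further cases it may hold less often.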